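`Cc1cc(Cl)c[n:4][c:1]1[N:8]=[N+:3]=[N-:2]`

Seen from the structures alone, the first thought would go to the ring nitrogen N4 and to the azide chain on its neighbour C1. The step as drawn is `Cc1cc(Cl)c[n:4][c:1]1[N:8]=[N+:3]=[N-:2]>>Cc1cc(Cl)c[n:4]2[c:1]1[n:8][n:3][n:2]2`. As drawn, from left to right, this step is an azide-tetrazole ring closure. N4 and N2 are unbonded on the left and bonded on the right, so the new bond N4-N2 closes a ring. A methyl group sits on the ring carbon next to C1, and a chlorine atom sits para to C1.

How high should the climb be? The forecaster reasoned that the lone pair of N4 would be placed to attack N2. It expected the methyl group to raise the nucleophilicity of N4 a little. It thought that the chlorine atom would lower the donor strength of N4 somewhat by inductive withdrawal. The forecaster concluded that these two effects would roughly cancel. The barrier was expected to carry no strong mark of either group.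

How stretched should the new bond be at the saddle point? The forecaster expected N2 to swing toward N4 while N3-N2 lengthened. It reasoned that the azide would keep much of its linear character at that point. It expected the reorganisation of the pi system to lag, so the forming bond N4-N2 should stay well stretched.

Where should the saddle point lie between the two ends? The forecaster judged that the closure would be only mildly exothermic. It concluded that the transition state would be central.

What does the path look like between its two ends? The path has a single stage. The setting, unless another is named: enthalpy, ωB97M-V/def2-TZVP//B3LYP-D3(BJ)/def2-SVP, the gas phase, with a barrier measured from the reactant at its lowest located minimum.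

How high is the climb? On the geometries optimised at B3LYP-D3(BJ)/def2-SVP, the saddle point's and those of the minima on both sides, the barrier in enthalpy above the reactant at its lowest located minimum in the gas phase comes to 19.6 kcal/mol at B3LYP-D3(BJ)/def2-SVP, 22.5 kcal/mol at M06-2X/def2-TZVP, 20.9 kcal/mol at ωB97X-D/def2-SVP, 20.7 kcal/mol at ωB97X-D/def2-TZVP and 19.0 kcal/mol at ωB97M-V/def2-TZVP. The blind forecast of 20.0 kcal/mol for the barrier in enthalpy above the reactant at its lowest located minimum at ωB97M-V/def2-TZVP//B3LYP-D3(BJ)/def2-SVP in the gas phase came out 1.0 kcal/mol too high, which counts as a hit.

And the far end of the path? The ring closure carries a reaction energy of -3.7 kcal/mol in enthalpy between the reactant and the product, each at its lowest located minimum at ωB97M-V/def2-TZVP//B3LYP-D3(BJ)/def2-SVP in the gas phase.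

How long is the new bond? The path finishes with N4-N2 at 1.35 Å at the product end of the path. Its saddle point has N4-N2 at 1.97 Å at the transition state. The forecast of 2.00 Å for N4-N2 came out 0.03 Å too long, which counts as a hit.

How far has the closure come at the saddle point? Bond orders are Wiberg bond orders in the IAO basis and charges are IAO charges, at B3LYP-D3(BJ)/def2-SVP. The two joining nitrogens start from a charge of -0.30 e on N4 at the reactant end of the path and a charge of -0.13 e on N2. They then carry a charge of -0.17 e on N4 at the transition state and a charge of -0.07 e on N2. The bonds themselves stand at N4-N2 with a bond order of 0.46, next to C1-N8 with a bond order of 1.18 and N3-N2 with a bond order of 2.09. N4-N2 has made 37% of its change in bond order. The blind forecast that the transition state would be central does not hold: the transition state is early.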